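`O=[C:5]([N:6]=[N+:4]=[N-:3])[c:7]1cc(F)cc(F)c1`

On the reactant side the carbonyl carbon C5 carries its oxygen, the azide chain through N6 and the aryl carbon C7; the two ring positions next to C7 bear hydrogen, and fluorine atoms stand on the two positions meta to C7: `O=[C:5]([N:6]=[N+:4]=[N-:3])[c:7]1cc(F)cc(F)c1>>[N:3]#[N:4].O=[C:5]=[N:6][c:7]1cc(F)cc(F)c1`. The step drawn here, read from left to right, is a Curtius rearrangement. The reactant `[N-:3]=[N+:4]=[N:6][C:5](=O)[c:7]1cc(F)cc(F)c1` is an acyl azide with a difluorophenyl ring on its carbonyl carbon. Its azide chain runs N6, N4, N3, with a formal positive charge on N4 and a formal negative charge on N3, and N6 is bonded to C5 and N4 alone. The product side holds two separate molecules. One product, `[N:3]#[N:4]`, is dinitrogen, built from N3 and N4 and carrying no formal charge. The other, `O=[C:5]=[N:6][c:7]1cc(F)cc(F)c1`, is an aryl isocyanate, in which N6 stands between C5 and C7. The new bond is C7-N6. C7-C5 is lost and N6-N4 breaks: C7 passes from C5 to N6, and N4 leaves N6 with N3 still attached. C5-N6 rises to a double bond, and C5 now has two neighbours, oxygen and N6. N4-N3 is drawn double in the azide and triple in dinitrogen. By reaction energy is meant the difference between the separate, relaxed molecules of the two sides; both levels are run on one set of geometries, from B3LYP-D3(BJ)/def2-SVP; all energies are electronic energies in the gas phase. This step's reaction energy reads -44.4 kcal/mol at B3LYP-D3(BJ)/def2-SVP and -53.4 kcal/mol at ωB97M-V/def2-TZVP, a shift of -9.0 kcal/mol. Over 224 counted steps of this class, the shift has its median at -9.1 kcal/mol; -9.6 kcal/mol to -8.6 kcal/mol holds eight of ten; this step, one of those counted, lies inside that span. For a further step of this class, the estimate of the reaction energy at ωB97M-V/def2-TZVP is the value at B3LYP-D3(BJ)/def2-SVP less 9.1 kcal/mol, usually to within 0.5 kcal/mol, as far as that span reaches from the median; what the margin covers is the shift's spread among the counted steps, not the error of either level. This step by the rule: -44.4 kcal/mol less 9.1 kcal/mol comes to -53.5 kcal/mol, against -53.4 kcal/mol at ωB97M-V/def2-TZVP, 0.1 kcal/mol away, inside the margin.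

How often such an estimate holds was counted on some computed cases of the class; for further cases it may hold less often.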